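Whoever reads this case from the structures alone sees two molecules, the bonds that change, the level and the medium, and sees no number: no barrier, no distance, no bond order.

The step drawn here, read from left to right, is a 1,3-dipolar cycloaddition of a nitrile oxide to an alkene.

Partner A is `CC(=O)[C:4]#[N+:6][O-:7]`, which bears C4, N6 and O7, and partner B is `C/[CH:2]=[CH:9]/[N+](=O)[O-]`, which bears C2 and C9. In partner A an acetyl group stands on C4, and C4 is triply bonded to N6, which carries a formal positive charge and is joined to O7 with its formal negative charge. In partner B, C2 carries a methyl group and C9 carries a nitro group, and the two carbons are joined by a double bond. The drawn product has a ring of five atoms, C4, N6, O7, C9 and C2, and the acetyl group stands on C4 there as well. Two bonds form, C4-C2 and O7-C9, while C2-C9 drops to a single bond and C4-N6 drops to a double bond. The drawing leaves open how high the barrier stands, how long the two new bonds are at the transition state, and how that transition state looks.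

The forecaster reasoned that the acetyl group would lower the frontier orbitals of partner A and make it electron-poor. It reasoned that the nitro group would make C9 electron-poor too, and that the pairing would be a mismatch of two electron-poor partners. Such a pairing should carry a barrier above that of an unsubstituted nitrile oxide and a plain alkene. The methyl group on C2 was expected to add a small penalty at the forming carbon-carbon bond. The forecaster concluded with one figure for the barrier above the complex of the two partners. The forecaster argued that the carbon-carbon bond would be the more advanced of the two at the transition state, with the better overlap and the stronger bond in the making. The carbon-oxygen bond would lag, and the forecaster assumed that the acetyl group on C4 would keep the difference moderate. The forecaster concluded with a length for each of the two bonds, the carbon-oxygen one the longer. The forecaster reasoned that the step would be strongly exergonic, and that the transition state should lie on the early side.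

The calculation takes these questions in turn. Barriers are counted from the complex of the two partners; unless something else is named they are given in free energy (harmonic, 1 M), in the gas phase, at PBE0-D3(BJ)/def2-TZVP//B3LYP-D3(BJ)/def2-SVP. A barrier presupposes a saddle point, and the optimised one has a single imaginary frequency of 374i cm-1; the path has a single stage. Keeping the structures of the saddle point and of the minima on both sides as B3LYP-D3(BJ)/def2-SVP gave them, the barrier in free energy (harmonic, 1 M) above the complex of the two partners in the gas phase is 17.8 kcal/mol at B3LYP-D3(BJ)/def2-SVP, 18.5 kcal/mol at B3LYP-D3(BJ)/def2-TZVP, 20.0 kcal/mol at M06-2X/6-31G(d), 21.1 kcal/mol at ωB97X-D/6-311+G(d,p) and 17.3 kcal/mol at PBE0-D3(BJ)/def2-TZVP. The blind forecast of 18.0 kcal/mol for the barrier in free energy (harmonic, 1 M) above the complex of the two partners at PBE0-D3(BJ)/def2-TZVP//B3LYP-D3(BJ)/def2-SVP in the gas phase was 0.7 kcal/mol too high, which counts as a hit.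

Past the saddle point comes a reaction energy of -35.1 kcal/mol in free energy (harmonic, 1 M) between the minima at the two ends of the path at PBE0-D3(BJ)/def2-TZVP//B3LYP-D3(BJ)/def2-SVP in the gas phase. As for the frontier orbitals, the gap from the HOMO of partner A to the LUMO of partner B at B3LYP-D3(BJ)/def2-SVP, 5.2 eV, is smaller than the gap from the HOMO of partner B to the LUMO of partner A at B3LYP-D3(BJ)/def2-SVP, 5.7 eV.

The carbon-carbon bond comes next, with a C4-C2 distance of 1.51 Å at the product end of the path set against a C4-C2 distance of 2.11 Å at the transition state. The forecast of 2.15 Å for C4-C2 was 0.04 Å too long, which counts as a hit. The carbon-oxygen bond shows an O7-C9 distance of 1.40 Å at the product end of the path set against an O7-C9 distance of 2.44 Å at the transition state. The forecast of 2.45 Å for O7-C9 was 0.01 Å too long, which counts as a hit.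

The remaining question concerns the look of the transition state. The charges are IAO charges and the bond orders are of Wiberg's kind, in the IAO basis, at B3LYP-D3(BJ)/def2-SVP. The bond order of C4-C2 at the transition state, 0.33, is larger than that of O7-C9, 0.18. Along the path O7-C9 lags behind C4-C2. Of the stretching of the two forming bonds in the imaginary mode, C4-C2 makes up 69%. The other reacting bonds show a bond order of 2.02 for C4-N6 at the transition state, a bond order of 1.57 for C2-C9 and a bond order of 1.48 for N6-O7. The calculation also reports a synchronicity of 0.70 at the transition state. C4-C2 has made 33% of its change in bond order at the transition state, and O7-C9 has made 18% of its change in bond order. On average the two forming bonds stand at 26% of their change in bond order. The blind forecast that the transition state would be early holds: this is an early transition state.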